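Which bonds are made and broken, between which labelled atoms, and what stands at those atoms in `CC(C)OC[CH2:5][C:1](=O)[CH:2]=[N+:4]=[N-:8]>>CC(C)OC[CH2:5][CH:2]=[C:1]=O.[N:4]#[N:8]`? As drawn, from left to right, this step is a Wolff rearrangement.

C5-C2 has to be made, and C5-C1 and C2-N4 have to be broken: one bond forms and two break. Two further bonds change their order: C1-C2 rises to a double bond and N4-N8 rises to a triple bond.

The reactant, `CC(C)OC[CH2:5][C:1](=O)[CH:2]=[N+:4]=[N-:8]`, is an alpha-diazo ketone with an open chain and no ring. C1 is its carbonyl carbon, and it has three neighbours: the carbonyl oxygen, the methylene carbon C5 and the diazo carbon C2. C2 bears one hydrogen and is joined to C1 by a single bond and to N4 by a double bond. N4 carries the formal positive charge and the terminal N8 the formal negative charge, and a double bond joins the two as drawn. The other carbon neighbour of C5 is a further methylene group, which is attached to an ether oxygen carrying an isopropyl group. No bond of this ether arm stands among those that change, and the arm stays on C5 on both sides of the arrow.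

The step has two products. One is the ketene `CC(C)OC[CH2:5][CH:2]=[C:1]=O`: C5 now stands on C2, which still bears its hydrogen, and C1 bears C2 and the oxygen as its two neighbours. The other is dinitrogen, `[N:4]#[N:8]`, built from N4 and N8, with neither formal charge left.

Barriers from the reactant at its lowest located minimum, in electronic energy, in the gas phase, on geometries optimised at B3LYP-D3(BJ)/def2-SVP. -4.1 kcal/mol: by so much this step's barrier moves from M06-2X/def2-TZVP, 36.5 kcal/mol, to ωB97M-V/def2-TZVP, 32.4 kcal/mol. For that change the class's median is -4.0 kcal/mol over 101 steps computed alike; eight of ten lie between -4.3 kcal/mol and -3.7 kcal/mol; this step lies inside that span. In eight of ten or more of these steps the class's median, added to the barrier at M06-2X/def2-TZVP, gave the barrier at ωB97M-V/def2-TZVP to within 0.3 kcal/mol: on a next step of the class computed alike allow for that much. This step's own sum, 32.5 kcal/mol, misses its barrier at ωB97M-V/def2-TZVP by 0.1 kcal/mol: within the allowance; taken as it is, the barrier at M06-2X/def2-TZVP misses that at ωB97M-V/def2-TZVP by 4.1 kcal/mol; this step is one of the 101 steps counted.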